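The labels in `c1c[c:3]([N:9]=[N+:7]=[N-:2])[n:4]cc1C1OCCO1>>c1c[c:3]2[n:9][n:7][n:2][n:4]2cc1C1OCCO1` show what has to be made and what has to give way. N4-N2 is the new bond: it ties the ring nitrogen N4 of the pyridine to the end nitrogen N2 of the azide chain. Nothing breaks as drawn. C3-N9 gains double-bond character. C3, N9, N7, N2 and N4 then make up a new five-membered ring, and the ring with the two oxygens stands unchanged on both sides. As drawn, from left to right, this step is an azide-tetrazole ring closure.

The saddle point and the minima on both sides were optimised at B3LYP-D3(BJ)/def2-SVP, and every other level here is a single point on those geometries. For a chemist about to heat this azide, two questions come up. How high is the saddle point above the open chain, and how do the two sides of the step compare? Then a third: what do those two numbers come to at each of the other levels?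

Unless something else is named, an energy here is an electronic energy at B3LYP-D3(BJ)/def2-SVP in the gas phase, and a barrier is counted from the reactant at its lowest located minimum. The climb to the saddle point comes out as a 20.1 kcal/mol barrier in electronic energy above the reactant at its lowest located minimum at B3LYP-D3(BJ)/def2-SVP in the gas phase. For the whole step, the calculation gives a 0.5 kcal/mol reaction energy in electronic energy between the separate, relaxed molecules of the two sides at B3LYP-D3(BJ)/def2-SVP in the gas phase.

Now keep the basis set of that level and change the functional. What is the climb there? On the same geometries the answer is a 21.6 kcal/mol barrier in electronic energy above the reactant at its lowest located minimum at ωB97X-D/def2-SVP//B3LYP-D3(BJ)/def2-SVP in the gas phase. Across the whole step there is a -3.6 kcal/mol reaction energy in electronic energy between the separate, relaxed molecules of the two sides at ωB97X-D/def2-SVP//B3LYP-D3(BJ)/def2-SVP in the gas phase. Set against the starting level, in electronic energy in the gas phase, the change from B3LYP-D3(BJ)/def2-SVP to ωB97X-D/def2-SVP//B3LYP-D3(BJ)/def2-SVP raises the barrier, counted from the reactant at its lowest located minimum, by 1.5 kcal/mol.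

Next the functional stays and the basis set changes. The saddle point now stands at a 21.4 kcal/mol barrier in electronic energy above the reactant at its lowest located minimum at ωB97X-D/def2-TZVP//B3LYP-D3(BJ)/def2-SVP in the gas phase. The two sides of the step are separated by a -3.9 kcal/mol reaction energy in electronic energy between the separate, relaxed molecules of the two sides at ωB97X-D/def2-TZVP//B3LYP-D3(BJ)/def2-SVP in the gas phase. Again against the starting level, in electronic energy in the gas phase, the change from B3LYP-D3(BJ)/def2-SVP to ωB97X-D/def2-TZVP//B3LYP-D3(BJ)/def2-SVP raises the barrier, counted from the reactant at its lowest located minimum, by 1.3 kcal/mol.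

The basis set now stays put, and two other functionals take their turn. What does the first of them make of this ring closure? On the same geometries it has a 23.2 kcal/mol barrier in electronic energy above the reactant at its lowest located minimum at M06-2X/def2-TZVP//B3LYP-D3(BJ)/def2-SVP in the gas phase. For the whole step the figure is a -3.0 kcal/mol reaction energy in electronic energy between the separate, relaxed molecules of the two sides at M06-2X/def2-TZVP//B3LYP-D3(BJ)/def2-SVP in the gas phase. As a shift, in electronic energy in the gas phase, the change from B3LYP-D3(BJ)/def2-SVP to M06-2X/def2-TZVP//B3LYP-D3(BJ)/def2-SVP raises the barrier, counted from the reactant at its lowest located minimum, by 3.1 kcal/mol.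

That leaves the other functional. On the same geometries once more, the climb is a 19.7 kcal/mol barrier in electronic energy above the reactant at its lowest located minimum at ωB97M-V/def2-TZVP//B3LYP-D3(BJ)/def2-SVP in the gas phase. The whole step comes to a -5.4 kcal/mol reaction energy in electronic energy between the separate, relaxed molecules of the two sides at ωB97M-V/def2-TZVP//B3LYP-D3(BJ)/def2-SVP in the gas phase. Finally, in electronic energy in the gas phase, the change from B3LYP-D3(BJ)/def2-SVP to ωB97M-V/def2-TZVP//B3LYP-D3(BJ)/def2-SVP moves the barrier, counted from the reactant at its lowest located minimum, by 0.4 kcal/mol, which counts as about the same.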